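Student: How high is the barrier when this small ring opens and its side chain shifts, and which of the two breaking bonds has changed further at the saddle point?

Here is the problem as it is set. Take the step `C=[C:1]1[N:8](O)[C@H:5]1[C@H:3](C)N>>C=[C:1](/[CH:5]=[N:8]/O)[C@H:3](C)N`. Wanted are the barrier, and a statement on which of the breaking bonds C3-C5 and C1-N8 has come further at the transition state. On the convention: barriers are counted from the reactant as the data set optimised it on its own; unless something else is named they are given in electronic energy, in the gas phase, at B3LYP-D3/TZVP. The saddle point and the energies, at B3LYP-D3/TZVP, come from the RGD1 data set, which assigned the saddle point to this reaction with a trained classifier and reports no path followed from it at a DFT level; ours, on the data set's geometries, are the bond orders and charges, at B3LYP-D3(BJ)/def2-SVP. The data set lists this step in the opposite direction: the side told here as the reactant is the one that it lists as the product, and the barrier told here is counted from the data set's own energies of the saddle point and of that side.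

Now the solution, and we begin with the drawings. The reactant `C=[C:1]1[N:8](O)[C@H:5]1[C@H:3](C)N` holds a ring of three atoms, C1, N8 and C5. C1 carries a methylene group outside the ring, N8 carries a hydroxyl group, and C5 carries C3, which bears a methyl and an amino group. In the product `C=[C:1](/[CH:5]=[N:8]/O)[C@H:3](C)N` there is no ring. Set the two drawings side by side and the changes can be read off: C1-N8 breaks, C3-C5 breaks, C3-C1 forms, and C5-N8 rises to a double bond. The carbon substituent has changed places from one ring carbon to its neighbour, and the four reacting atoms C1, N8, C5 and C3 form a ring of four atoms at the transition state.

What would one say about the height without a computer? The forecaster reasoned that opening the ring would leave C1 short of electrons, and it thought that only the arriving C3 could make up for this. The forecaster argued that the hydroxyl group on N8 would discourage the nitrogen from feeding its lone pair toward C5. It reasoned that the methyl and amino groups on C3 should help the migrating carbon moderately. The forecaster concluded that two sigma bonds given up for one new bond, with no acid or base to assist, should make the step demanding.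

For this case the calculation gives a barrier in electronic energy at B3LYP-D3/TZVP in the gas phase (above the reactant as the data set optimised it on its own) that comes to 76.1 kcal/mol. On the height: the blind forecast of 44.0 kcal/mol for the barrier in electronic energy at B3LYP-D3/TZVP in the gas phase (above the reactant as the data set optimised it on its own) was 32.1 kcal/mol too low. The forecaster expected the product to be much the more stable side. The calculation gives a reaction energy in electronic energy at B3LYP-D3/TZVP in the gas phase (between the molecules of the two sides, each as the data set optimised it on its own) that comes to -35.1 kcal/mol. For the way back it gives a reverse barrier in electronic energy at B3LYP-D3/TZVP in the gas phase (above the product as the data set optimised it on its own) that comes to 111.3 kcal/mol.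

Next comes the shape of the saddle point. The forecaster pictured the ring bond between C1 and N8 as greatly stretched there, and it expected C3 to bridge the two ring carbons with the new bond still rather long. The geometry has lengths of 2.52 Å for C3-C5 and 1.59 Å for C1-N8 and 2.29 Å for C3-C1 at the transition state. On the ring bond: the forecast of 2.25 Å for C1-N8 was 0.66 Å too long. On the new bond: the forecast of 2.10 Å for C3-C1 was 0.19 Å too short.

The last question is how far each breaking bond has changed, and lengths alone do not say that. A word on the measure: bond orders are Wiberg bond orders in the IAO basis and charges are IAO charges, at B3LYP-D3(BJ)/def2-SVP on the data set's geometries. The saddle point shows a C3-C5 bond order of 0.18 at the transition state and a C1-N8 bond order of 0.75. As shares of the whole change: C3-C5 has made 82% of its change in bond order, and C1-N8 has made 30% of its change in bond order. The new bond is described by a C3-C1 bond order of 0.24, and the bond inside the former ring by a C5-N8 bond order of 1.20. On the two breaking bonds: at the transition state, C1-N8 is less advanced than C3-C5.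

The answer: a barrier of 76.1 kcal/mol in electronic energy at B3LYP-D3/TZVP in the gas phase (above the reactant as the data set optimised it on its own); C3-C5 further along than C1-N8 at the transition state.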